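On seeing the structures, the forecaster thought of a cycloaddition in which a three-atom unit adds across a carbon-carbon double bond. The reaction is `[CH:8]#[N+:9][O-:2].COC(=O)[C:3](OC(C)=O)=[CH2:1]>>COC(=O)[C@@:3]1(OC(C)=O)[O:2][N:9]=[CH:8][CH2:1]1`, and partner A is `[CH:8]#[N+:9][O-:2]`, which bears O2, C8 and N9, and partner B is `[CH2:1]=[C:3](OC(C)=O)C(=O)OC`, which bears C1 and C3. As drawn, C8 bears one hydrogen and is triply bonded to N9, which carries a formal positive charge next to the negatively charged O2. In the alkene, C1 is a terminal methylene carbon, while C3 carries both the methyl ester group and the acetoxy group. Two bonds form: C8-C1 closes between the two carbon ends, and O2-C3 closes at the fully substituted carbon. The product holds a five-membered ring in which C3 has become a quaternary stereocentre. The bond C1-C3 drops to a single bond in the product, and C8-N9 drops from a triple to a double bond.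

The forecaster reasoned that the unsubstituted C1 would be the natural partner for the carbon end of the three-atom unit. It reasoned that the oxygen end would attach to C3 because the conjugated ester should make that carbon electrophilic, a mistaken premise, since such an ester has that effect on the far carbon, C1. The carbon-carbon contact was expected to be the stronger interaction, so C8-C1 should be the shorter of the two forming bonds at the saddle point. The forecaster argued that the two groups on C3 would push O2 further out. For the height of the barrier, the forecaster assumed that the ester would bring it down, while the acetoxy group and the s-cis arrangement should push it up somewhat. The forecaster judged that forming two single bonds out of a triple and a double bond would release much energy, and that the saddle point should therefore come early on the path.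

The optimised saddle point is a ring of five reacting atoms, with the carbonyl group of the methyl ester s-cis to the reacting C1-C3 double bond, and has a single imaginary frequency of 431i cm-1. Geometry comes first, and the carbon-carbon contact appears as C8-C1 at 2.14 Å at the transition state. On this distance, the forecast of 2.20 Å for C8-C1 came out 0.06 Å too long, which counts as a hit. The second contact, at the quaternary carbon, is found as O2-C3 at 2.49 Å. The forecast of 2.48 Å for O2-C3 came out 0.01 Å too short, which counts as a hit. For reference, the finished ring has C8-C1 at 1.50 Å at the product end of the path and O2-C3 at 1.43 Å.

How far the bonding has come is a question for the bond orders; bond orders are Wiberg bond orders in the IAO basis and charges are IAO charges, at B3LYP-D3(BJ)/def2-SVP. In the calculation, the bond order of C8-C1 at the transition state, 0.33, is larger than that of O2-C3, 0.15. Expressed as progress, C8-C1 stands at 32% of its change in bond order at the transition state, and O2-C3 stands at 16% of its change in bond order. The motion across the saddle point has the same weighting: of the stretching of the two forming bonds in the imaginary mode, C8-C1 makes up 82%. Furthermore, on average the two forming bonds stand at 24% of their change in bond order at the transition state. Regarding the position of the saddle point on the path, the blind forecast that the transition state would be early holds: the saddle point is early.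

The energies remain, and a convention is needed for them: unless something else is named, an energy here is an electronic energy at ωB97M-V/def2-TZVP on geometries from B3LYP-D3(BJ)/def2-SVP in the gas phase, and a barrier is counted from the separated molecules. Splitting the climb into its parts, the calculation finds that the electronic distortion energy of partner A at B3LYP-D3(BJ)/def2-SVP in the gas phase, 15.6 kcal/mol, is larger than that of partner B, 6.0 kcal/mol. Against these costs stands an electronic interaction energy of -14.8 kcal/mol between the two distorted partners at the transition state at B3LYP-D3(BJ)/def2-SVP in the gas phase. The ring closure as a whole has a reaction energy in electronic energy between the separate, relaxed molecules of the two sides at ωB97M-V/def2-TZVP//B3LYP-D3(BJ)/def2-SVP in the gas phase that comes to -52.7 kcal/mol. On the geometry level itself, the saddle point corresponds to a barrier of 6.9 kcal/mol in electronic energy above the separated molecules at B3LYP-D3(BJ)/def2-SVP in the gas phase. The refined single-point energy yields a barrier of 12.5 kcal/mol in electronic energy above the separated molecules at ωB97M-V/def2-TZVP//B3LYP-D3(BJ)/def2-SVP in the gas phase. As to this height, the blind forecast of 11.5 kcal/mol for the barrier in electronic energy above the separated molecules at ωB97M-V/def2-TZVP//B3LYP-D3(BJ)/def2-SVP in the gas phase came out 1.0 kcal/mol too low, which counts as a hit.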